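Which bonds form and which break?

`C=[C:7]([OH:10])[N:1](N)[O:11]O>>C=[C:7]([O:11]O)[N:1](N)[OH:10]` is the first reaction. Two bonds form and two break: N1-O10 forms, C7-O11 forms, N1-O11 breaks and C7-O10 breaks. Each of the four joins an oxygen to C7 or to N1, and C7 and N1 stay bonded to each other from start to end.

`[C-:9]#[O+:5].C=C[C:6](=C)[NH2:12]>>C=C[C:6](=C)[C:9](=[O:5])[NH2:12]` is the second reaction. Two bonds form and one breaks: C9-C6 forms, C9-N12 forms and C6-N12 breaks. The remaining change is C9-O5, drawn as a triple bond at the start and as a double bond at the end.

Now the molecule of the first reaction, an open structure with no ring. C7 carries a methylene end through a carbon-carbon double bond, a hydroxyl group through O10, and N1. N1 carries an amino group and a hydroperoxy group, attached through O11. At the end the two oxygen groups have changed seats: the hydroperoxy group stands on C7, still reached through O11, and the hydroxyl group stands on N1, still reached through O10. The oxygen-oxygen bond, the nitrogen-nitrogen bond and the methylene end pass through unchanged, and each group keeps its own hydrogen. New at the end are a hydroxyl group on nitrogen and a hydroperoxy group on a carbon of the double bond. The atoms are the same on both sides of the arrow. C7, N1, O10 and O11 form a ring of four atoms at the transition state.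

Two molecules go in to the second reaction. One is carbon monoxide, its carbon C9 drawn with a formal negative charge and its oxygen O5 with a formal positive charge. The other is an amino diene, an open chain of four carbons with two carbon-carbon double bonds. C6 is an inner carbon of that chain and carries a methylene end, a vinyl group and the amino group, whose nitrogen is N12. In the product C9 is bound to all three of C6, N12 and O5. The amino group has left C6 for C9, and C6 holds C9 in its place. The new group on C6 is an amide group, with C9 as its carbonyl carbon. Both carbon-carbon double bonds appear unchanged at the end, the formal charges are gone, and two molecules have become one. At the saddle point three of the four labelled atoms form a ring, and a bond that changes lies outside it.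

The two drawings share a good deal. In each, a group leaves one atom for an atom bonded to it at the end: the amino group in the second reaction, two oxygen groups going opposite ways in the first. Each keeps a methylene end, each carries a nitrogen through the arrow, and each product is drawn free of formal charges.

They part in much else. The first reaction has no charges in its drawing, and the second has a charged pair of atoms in one partner. The first leaves its carbon skeleton as it was, and the second adds a carbon to the skeleton. C7 has three neighbours at the start and three at the end, and N1 likewise. C6 also has three neighbours at both ends, while C9 goes from one neighbour to three.

Reading both drawings for what goes in and for the atoms that take part, the second reaction starts from two molecules, the first reaction from one; in neither is a hydrogen among the atoms whose bonds form or break.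

The level is ωB97M-V/def2-TZVP on geometries from B3LYP-D3(BJ)/def2-SVP in the gas phase throughout; the first reaction's barriers are counted from the minimum at the reactant end of the path, the second's from the separated molecules. Temperature 298.15 K; zero-point and thermal terms from a frequency calculation at B3LYP-D3(BJ)/def2-SVP.

The barrier of the first reaction, kind by kind, in kcal/mol: 97.3 (electronic energy), 93.7 (with zero-point energy), 94.2 (enthalpy), 93.2 (free energy, harmonic, 1 atm), 93.2 (free energy, low modes after Grimme, 1 M).

For the second reaction, in kcal/mol: 85.3 in electronic energy, 84.5 with zero-point energy, 83.8 as an enthalpy, 94.6 as a free energy (harmonic, 1 atm), 92.8 as a free energy (low modes after Grimme, 1 M).

Moving the standard state from 1 atm to 1 M lowers the free-energy barrier by 1.9 kcal/mol at 298.15 K (RT ln 24.46) where two molecules become one saddle point, as in the second reaction, and leaves it as it is where one species goes in, as in the first reaction. What is left of the last step once the standard state is set aside, about +0.1 in the first reaction and about +0.1 kcal/mol in the second, is the low modes' treatment after Grimme.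

Beside the union of two molecules stands the exchange of groups within one, and the first reaction's barrier is the higher by 12.0 kcal/mol in electronic energy; in free energy (low modes after Grimme, 1 M) no more than 1.0 kcal/mol lies between the two.

One drawing keeps its atoms in a single molecule from start to end, the other brings carbon monoxide and the amino diene into one product. Zero-point energy changes the first reaction's barrier less the second's by -2.8, the step to enthalpy by +1.2, the step to free energy by -11.8 and the last step by +1.8 kcal/mol: -11.6 kcal/mol in all, from +12.0 kcal/mol in electronic energy to +0.4 kcal/mol in free energy (low modes after Grimme, 1 M); a plus raises the first reaction's barrier against the second's. Of the four steps the step to free energy moves the gap most; the step to free energy and the last step pull against each other.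

Carbon monoxide and the amino diene enter as two molecules, the exchange of oxygen groups as one, and going from enthalpy to free energy (harmonic, 1 atm) moves the second reaction's barrier by +10.8 and the first reaction's by -1.0 kcal/mol: the second reaction's step is the higher by 11.8 kcal/mol.

One molecule goes in to the first reaction and is still one structure at its saddle point. Of the first reaction's step of -1.0 kcal/mol from enthalpy to free energy (harmonic, 1 atm), translation gives 0.0, rotation -0.1, the vibrations -0.9 kcal/mol.

Two molecules go in to the second reaction and are one structure at its saddle point. Of the second reaction's step of +10.8 kcal/mol from enthalpy to free energy (harmonic, 1 atm), translation gives +10.4, rotation +2.8, the vibrations -2.4 kcal/mol.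

Both partners of the second reaction arrive as whole molecules, and the reactant of the first reaction is a whole molecule throughout: translation and rotation, the motion of whole molecules, move the second reaction's barrier by +13.2 and the first reaction's by -0.1 kcal/mol: in the second reaction the vibrations give back a part of what the lost motion costs.

With one molecule going in on one side of the pair and two on the other, the step from enthalpy to free energy is the higher for the reaction from two molecules, as in 100 of 100 pairs of this kind.

At the saddle point the two partners are one structure: what were free motions of two whole molecules are vibrations of one; that costs entropy, and so free energy at 298.15 K.

For the exchange of groups and the union of two molecules in turn, the largest single step in size is the step from electronic energy to electronic energy with zero-point energy in the first reaction, -3.6 kcal/mol, and the step from enthalpy to free energy (harmonic, 1 atm) in the second, +10.8 kcal/mol.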